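`c1ccc([C:8]#[N+:5][S-:6])cc1.C[C:7](C=O)=[CH2:9]`

Two bonds form here, C8-C7 and S6-C9, and we put the whole reaction on the board as drawn: `c1ccc([C:8]#[N+:5][S-:6])cc1.C[C:7](C=O)=[CH2:9]>>C[C@:7]1(C=O)[C:8](c2ccccc2)=[N:5][S:6][CH2:9]1`. Beside them, C7-C9 drops to a single bond, and C8-N5 is drawn triple on the left and double on the right. As drawn, from left to right, this step is a 1,3-dipolar cycloaddition of a nitrile sulfide to an alkene. Partner A is `[S-:6][N+:5]#[C:8]c1ccccc1`, which bears N5, S6 and C8, and partner B is `[CH2:9]=[C:7](C)C=O`, which bears C7 and C9.

Let us look at what sits on the reacting atoms. C7 carries a methyl group and the aldehyde group, C9 is a methylene end, C8 carries the phenyl ring, and S6 and N5 hold the formal minus and plus. The product, `C[C@@]1(C=O)CSN=C1c1ccccc1`, has a five-membered ring.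

We have some open questions on the board. Do the two new bonds arise over one saddle point, or does an intermediate stand between? Which partner gives electrons to the other? What does the saddle point look like, and how high is it?

Taking the path itself, the path runs in one stage. Now to the saddle point, whose geometry has lengths of 2.36 Å for C8-C7 and 2.43 Å for S6-C9 at the transition state. Beside these we write the final values, C8-C7 measuring 1.55 Å at the product end of the path and S6-C9 measuring 1.84 Å. By bond order is meant the Wiberg bond order in the IAO basis, by charge the IAO charge, at B3LYP-D3(BJ)/def2-SVP. How far has each new bond come? C8-C7 has covered 25% of the way to its product bond order at the transition state, and S6-C9 has covered 44% of the way to its product bond order. The bond order of S6-C9 at the transition state, 0.42, is larger than that of C8-C7, 0.23. The two multiple bonds of the partners have a bond order of 1.45 for C7-C9 at the transition state and a bond order of 2.15 for C8-N5. Where does this place the saddle point between partners and product? The two forming bonds have made 34% of their change in bond order on average at the transition state, and this is an early transition state.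

Now the question of electrons, and we start with the frontier orbitals. The gap from the HOMO of partner A to the LUMO of partner B at B3LYP-D3(BJ)/def2-SVP, 4.0 eV, is smaller than the gap from the HOMO of partner B to the LUMO of partner A at B3LYP-D3(BJ)/def2-SVP, 5.2 eV. Which way does charge move at the saddle point? Partner A has given up 0.15 e of charge at the transition state, and partner B has taken up 0.15 e of charge at the transition state. On the sulfur end of partner A we put S6 with a charge of -0.11 e at the reactant end of the path beside S6 with a charge of 0.11 e at the transition state.

That leaves the height and the end of the step. Unless something else is named, an energy here is an electronic energy with zero-point energy at ωB97M-V/def2-TZVP on geometries from B3LYP-D3(BJ)/def2-SVP in the gas phase and a barrier is counted from the complex of the two partners. The climb comes out as a 13.5 kcal/mol barrier at ωB97M-V/def2-TZVP//B3LYP-D3(BJ)/def2-SVP in the gas phase, in electronic energy with zero-point energy, above the complex of the two partners. Where does the step end? The calculation places it at a reaction energy of -35.7 kcal/mol at ωB97M-V/def2-TZVP//B3LYP-D3(BJ)/def2-SVP in the gas phase, in electronic energy with zero-point energy, between the minima at the two ends of the path.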